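The reactant end of the path holds two molecules, `CC(=O)C#[N+][O-]` and `CC#CC1OCCO1`, each with its bonds as drawn. With labels on the reacting atoms, the step reads `CC(=O)[C:2]#[N+:1][O-:9].C[C:6]#[C:4]C1OCCO1>>CC(=O)[c:2]1[n:1][o:9][c:4](C2OCCO2)[c:6]1C`.

The step drawn here, read from left to right, is a 1,3-dipolar cycloaddition of a nitrile oxide to an alkyne.

Read the nitrile oxide from its carbon end. C2 carries an acetyl group and is triple-bonded to N1; N1 has a positive formal charge and is joined to O9, which has a negative formal charge. The alkyne has its triple bond between C6 and C4. C6 carries a methyl group, and C4 carries a saturated five-membered ring with two oxygen atoms and two methylene groups. The drawing leaves that ring untouched, and the acetyl group as well.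

Across the arrow, two bonds form: C2-C6 and O9-C4. They join the two molecules at both ends, so a new five-membered ring appears, running through C2, N1, O9, C4 and C6 and back to C2. In that ring the methyl group stands on C6, next to C2 with its acetyl group, and the ring with the two oxygen atoms stands on C4, next to O9. C2-N1 and C6-C4, drawn as triple bonds on the left, are ring bonds on the right.

The drawing leaves the energies open, and also the place of the highest point along the path. Unless something else is named, an energy here is an electronic energy at B3LYP-D3(BJ)/def2-SVP in the gas phase, and a barrier is counted from the complex of the two partners. By bond order is meant the Wiberg bond order in the IAO basis, by charge the IAO charge.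

Where on the path does the transition state lie? The transition state comes at 21% of the stretch of the path in which the bonds change. Judged by how far the bond changes have come at the transition state, 17% on average (under 40% early, over 60% late), the transition state is early; the per cent of the stretch says where it lies on the way, which is another measure. The path runs in one stage.

How high is that transition state? The climb comes out as a 19.4 kcal/mol barrier in electronic energy above the complex of the two partners at B3LYP-D3(BJ)/def2-SVP in the gas phase. Beside it stands a 21.2 kcal/mol barrier in electronic energy above the complex of the two partners at ωB97M-V/def2-TZVP//B3LYP-D3(BJ)/def2-SVP in the gas phase.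

The two bonds to watch are C2-C6 and O9-C4, the pair that closes the ring. 21% into the stretch of the path in which the bonds change, the electronic energy at B3LYP-D3(BJ)/def2-SVP in the gas phase stands at 19.4 kcal/mol above the complex of the two partners; C2-C6 is 2.28 Å long (bond order 0.25), O9-C4 is 2.40 Å long (0.16).

What do C2-C6 and O9-C4 look like at the middle of the stretch? 50% into that stretch the energy stands at 5.6 kcal/mol; C2-C6 is 1.87 Å long (bond order 0.71), O9-C4 is 2.13 Å long (0.46).

The point at 50% of that stretch is not the path's end: its energy stands 79.3 kcal/mol above the minimum at the product end of the path. The calculation gives a -73.7 kcal/mol reaction energy in electronic energy between the minima at the two ends of the path at B3LYP-D3(BJ)/def2-SVP in the gas phase.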